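`Cl[C:3]#[N+:4][N-:5]c1ccccc1.COC(OC)[C:9]#[CH:8]>>COC(OC)[c:9]1[c:3](Cl)[n:4][n:5](-c2ccccc2)[cH:8]1`

`Cl[C:3]#[N+:4][N-:5]c1ccccc1.N#Cc1cccc([C:9]#[CH:8])c1>>N#Cc1cccc(-[c:9]2[c:3](Cl)[n:4][n:5](-c3ccccc3)[cH:8]2)c1`

One class holds both reactions shown: taken from left to right as drawn, either one is a 1,3-dipolar cycloaddition of a nitrile imine to an alkyne.

The two reactions differ in the group on C9: the dimethoxymethyl member carries a dimethoxymethyl group there, the 3-cyanophenyl member a 3-cyanophenyl group. In each member the left-hand side holds two molecules. One of them is common to both members: a chain of C3, N4 and N5, with a chlorine on C3, a phenyl ring on N5, a formal positive charge on N4 and a formal negative charge on N5. The other is a terminal alkyne, with C9 triply bonded to C8 and a hydrogen on C8. The right-hand side holds one molecule, a five-membered ring of C3, N4, N5, C8 and C9 that bears no formal charge. Two bonds form, C3-C9 and N5-C8, and they close the ring. No bond between two atoms breaks as drawn. C3-N4 and C9-C8, triple bonds on the left-hand side, are double bonds in a Kekulé drawing of the ring. The changed group stands directly on C9 on both sides: on an alkyne carbon on the left-hand side, on the ring carbon between C3 and C8 on the right-hand side. The dimethoxymethyl group is joined to C9 through its central carbon, which bears the two methoxy groups. The 3-cyanophenyl group is joined to C9 through a ring carbon, and its cyano group stands further off, at the meta position of that ring.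

Gas phase and electronic energy are common to the four reaction energies; a reaction energy is, for both members, the difference between the separate, relaxed molecules of the two sides, left-hand side subtracted from right-hand side; lower means more negative or less positive, and a lower member is named only where the two differ by more than 1.0 kcal/mol; the same structures, those optimised at B3LYP-D3(BJ)/def2-SVP, are used at both levels. At M06-2X/def2-TZVP the dimethoxymethyl member shows a reaction energy of -114.8 kcal/mol, the 3-cyanophenyl member one of -112.3 kcal/mol: a difference of 2.5 kcal/mol, and the dimethoxymethyl member lies lower. At ωB97M-V/def2-TZVP, -119.0 kcal/mol is computed as the reaction energy of the dimethoxymethyl member, -116.6 kcal/mol as that of the 3-cyanophenyl member; the difference comes to 2.4 kcal/mol, and the lower value belongs to the dimethoxymethyl member. Subtracting the dimethoxymethyl member's reaction energy from the 3-cyanophenyl member's gives the energy of a formal exchange: the 3-cyanophenyl member's reaction forwards, the dimethoxymethyl member's backwards. The step from M06-2X/def2-TZVP to ωB97M-V/def2-TZVP changes the reaction energy of the dimethoxymethyl member by -4.2 kcal/mol and that of the 3-cyanophenyl member by -4.3 kcal/mol; that takes the difference from +2.5 kcal/mol to +2.4 kcal/mol: a change of 0.1 kcal/mol. In this class, where 190 pairs of 199 reactions are counted, one reaction energy shifts by 4.2 kcal/mol and a pair's difference by 0.3 kcal/mol (median sizes); in eight pairs out of ten the difference changes by 0.6 kcal/mol at most; a lower member can be named at M06-2X/def2-TZVP in 137 pairs: at ωB97M-V/def2-TZVP the same member is lower in 130, the other in none, and the call is too close in 7; the pairs counted for the class include this pair. For one more pair from the class, take the difference at ωB97M-V/def2-TZVP to be its value at M06-2X/def2-TZVP: within 0.6 kcal/mol of that value eight times out of ten; the ranking is kept in 130 of 137 ranked pairs; a difference changes by 0.3 kcal/mol in the median, a reaction energy on its own shifts by 4.2 kcal/mol: at least twice as much; whether either level is right in itself, these counts do not say. The rule, applied to this pair, misses by 0.1 kcal/mol, within the 0.6 kcal/mol allowed; the dimethoxymethyl member stays the lower member, at M06-2X/def2-TZVP and at ωB97M-V/def2-TZVP.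

How often such an estimate holds was counted on some computed cases of the class; for further cases it may hold less often.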